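What can I say about the barrier of this step, and what should I allow for on the next step of its class?

Start with the groups on and next to the reacting atoms, as drawn here: `C[C:8](C)([C:5]#[CH:7])[O:9][S@@:1](=O)Cc1ccccc1>>C[C:8](C)=[C:5]=[CH:7][S:1](=O)(Cc1ccccc1)=[O:9]`.

The step drawn here, read from left to right, is a [2,3] rearrangement of a propargyl sulfinate to an allenyl sulfone.

On the left, C8 is a tertiary carbon that carries two methyl groups, the oxygen O9 and C5. C5 is joined to C7 by a triple bond, and C7, the end of that alkyne, bears one hydrogen. O9 links C8 to S1. Besides O9, the sulfur S1 carries a doubly bonded oxygen and a benzyl group, and it is drawn as a stereocentre.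

Two of the drawn changes are a bond made and a bond cleaved: C7-S1 forms and C8-O9 breaks. At the saddle point, S1, O9, C8, C5 and C7 make up a ring of five atoms.

In the product, O9 is bonded to sulfur alone, and O9-S1 rises to a double bond. S1 now bears two doubly bonded oxygens, the benzyl group and C7. C5-C8 rises to a double bond, and C7-C5, triple on the left, is a double bond on the right. C5 is now the central carbon of an allene, with the two methyl groups at its C8 end and hydrogen and sulfur at its C7 end.

Electronic energies in the gas phase, barriers from the reactant at its lowest located minimum; both levels on geometries from B3LYP-D3(BJ)/def2-SVP.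

Between B3LYP-D3(BJ)/def2-SVP and ωB97M-V/def2-TZVP this step's barrier moves by +1.6 kcal/mol: from 29.2 kcal/mol to 30.8 kcal/mol.

The median move among 85 steps of its class computed alike is -4.6 kcal/mol; eight of ten moves range from -6.4 kcal/mol to +0.5 kcal/mol: this step lies over the upper end of that span.

The class moves by -4.6 kcal/mol in the median, by less than its allowance; on a single step the median may help or not; the ωB97M-V/def2-TZVP barrier of a next step computed alike is estimated from its B3LYP-D3(BJ)/def2-SVP barrier by adding the class's median, and 5.1 kcal/mol is the allowance: the sum lay that near in eight of ten or more of the steps counted.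

If nothing is added, this step's barrier at B3LYP-D3(BJ)/def2-SVP is 1.6 kcal/mol off the one at ωB97M-V/def2-TZVP; the sum with the median, 24.6 kcal/mol, is 6.2 kcal/mol off, outside the allowance; for this one step adding the median widens the miss.

The 85 steps counted do not include this step.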